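How high is the barrier of the ring cleavage `N[CH:3]1[NH:2][N:4]=[N:1][CH2:5]1>>[H]/[N:2]=[CH:3]/N.[N-:4]=[N+:1]=[CH2:5]` at each of four levels of theory, and what is the shift from one level to another?

At the saddle point of this step, the reacting atoms C3, N2, N4, N1 and C5 form a ring of five atoms. The reactant `N[CH:3]1[CH2:5][N:1]=[N:4][NH:2]1` carries an amino group on C3, and its ring runs from C3 through N2, N4, N1 and C5 back to C3. N2 bears a hydrogen, and a double bond joins N4 to N1. Two bonds break, N2-N4 and C3-C5. C3-N2 rises to a double bond in `[H]/N=C/N`, and C5-N1 rises to a double bond in `C=[N+]=[N-]`. So one ring gives two open molecules.

How high is the saddle point at the level where it was found? What is the reaction energy there? And what do the other levels give?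

The saddle point and the minima on both sides were optimised at B3LYP-D3(BJ)/def2-SVP in the gas phase, and every other level here is a single point on those structures. Unless something else is named, an energy here is an electronic energy at B3LYP-D3(BJ)/def2-SVP in the gas phase, and a barrier is counted from the minimum at the reactant end of the path. For this step the calculation finds a barrier of 39.9 kcal/mol in electronic energy above the minimum at the reactant end of the path at B3LYP-D3(BJ)/def2-SVP in the gas phase. The path as a whole carries a 10.8 kcal/mol reaction energy in electronic energy between the minima at the two ends of the path at B3LYP-D3(BJ)/def2-SVP in the gas phase.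

Keeping the basis set and leaving out the dispersion term, the first single point yields a barrier of 40.0 kcal/mol in electronic energy above the minimum at the reactant end of the path at B3LYP/def2-SVP//B3LYP-D3(BJ)/def2-SVP in the gas phase. For the reaction, the same single point has an 8.8 kcal/mol reaction energy in electronic energy between the minima at the two ends of the path at B3LYP/def2-SVP//B3LYP-D3(BJ)/def2-SVP in the gas phase. At B3LYP-D3(BJ)/def2-SVP, in electronic energy, the D3(BJ) dispersion term moves the barrier, counted from the minimum at the reactant end of the path, by 0.1 kcal/mol, which counts as about the same.

With a different functional and a different basis set, the next single point comes out at a barrier of 44.1 kcal/mol in electronic energy above the minimum at the reactant end of the path at M06-2X/def2-TZVP//B3LYP-D3(BJ)/def2-SVP in the gas phase. The two ends of the path then stand at a 12.8 kcal/mol reaction energy in electronic energy between the minima at the two ends of the path at M06-2X/def2-TZVP//B3LYP-D3(BJ)/def2-SVP in the gas phase. In electronic energy in the gas phase, the change from B3LYP-D3(BJ)/def2-SVP to M06-2X/def2-TZVP//B3LYP-D3(BJ)/def2-SVP raises the barrier, counted from the minimum at the reactant end of the path, by 4.2 kcal/mol.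

The remaining single point places the saddle point at a barrier of 45.2 kcal/mol in electronic energy above the minimum at the reactant end of the path at ωB97M-V/def2-TZVP//B3LYP-D3(BJ)/def2-SVP in the gas phase. For the reaction, next comes a 15.5 kcal/mol reaction energy in electronic energy between the minima at the two ends of the path at ωB97M-V/def2-TZVP//B3LYP-D3(BJ)/def2-SVP in the gas phase. In electronic energy in the gas phase, the change from B3LYP-D3(BJ)/def2-SVP to ωB97M-V/def2-TZVP//B3LYP-D3(BJ)/def2-SVP raises the barrier, counted from the minimum at the reactant end of the path, by 5.3 kcal/mol.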